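What is the barrier of this step, when one saddle point can be quoted as several different numbers?

Let us start from the drawing, `CCC(=O)[c:2]1[cH:10][cH:8][c:13]([O:11][CH2:4][CH:3]=[CH2:9])[cH:7][cH:1]1>>CCC(=O)[C:2]1=[CH:10][C@H:8]([CH2:9][CH:3]=[CH2:4])[C:13](=[O:11])[CH:7]=[CH:1]1`. On the left, ring carbon C13 carries O11, and O11 carries the allyl chain C4, C3, C9, with C3-C9 drawn as its double bond. The ring neighbour C8 holds only a hydrogen. The propanoyl group sits on C2, para to O11. On the right, C8 carries both a hydrogen and the allyl chain, now joined through C9. C13 is a carbonyl carbon, and C4 sits at the end of a terminal double bond. Comparing the two sides, C8-C9 forms and O11-C4 breaks. C13-O11 and C4-C3 rise to double bonds, while C3-C9 and C8-C13 drop to single bonds. In the ring, C10-C2 and C1-C7 rise to double bonds and C8-C10 drops to a single bond. At the saddle point, C8, C13, O11, C4, C3 and C9 form a six-membered ring in the chair shape.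

The step drawn here, read from left to right, is a Claisen-type [3,3]-sigmatropic rearrangement of an allyl vinyl or allyl aryl ether, sulfide or amine.

The forecaster reasoned that giving up the benzene ring should cost more than a simple aliphatic shift of this kind. It also expected the propanoyl group to raise the barrier slightly, since the lone pair of O11 would be less able to assist the bond cleavage. The forecaster judged that the step would end uphill, since the new carbonyl and carbon-carbon bond would repay the lost benzene ring only in part.

Now we need a frame for the numbers. Here the level is ωB97M-V/def2-TZVP//B3LYP-D3(BJ)/def2-SVP in the gas phase, energies are told in electronic energy and a barrier is measured from the reactant at its lowest located minimum, save where something else is named. The calculation places the saddle point at a barrier of 41.2 kcal/mol at ωB97M-V/def2-TZVP//B3LYP-D3(BJ)/def2-SVP in the gas phase, in electronic energy, above the reactant at its lowest located minimum. The blind forecast of 33.0 kcal/mol for the barrier in electronic energy above the reactant at its lowest located minimum at ωB97M-V/def2-TZVP//B3LYP-D3(BJ)/def2-SVP in the gas phase lies 8.2 kcal/mol under the calculated value.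

Let us go through the kinds of energy in turn. Zero-point energy is the vibrational energy that a molecule keeps even at absolute zero. With that term included, we have a barrier of 39.6 kcal/mol at ωB97M-V/def2-TZVP//B3LYP-D3(BJ)/def2-SVP in the gas phase, in electronic energy with zero-point energy, above the reactant at its lowest located minimum. Enthalpy comes next, with a barrier of 39.3 kcal/mol at ωB97M-V/def2-TZVP//B3LYP-D3(BJ)/def2-SVP in the gas phase, in enthalpy, above the reactant at its lowest located minimum. Free energy brings a barrier of 40.5 kcal/mol at ωB97M-V/def2-TZVP//B3LYP-D3(BJ)/def2-SVP in the gas phase, in free energy (harmonic, 1 atm), above the reactant at its lowest located minimum. Changing the treatment of the low modes leaves a barrier of 40.2 kcal/mol at ωB97M-V/def2-TZVP//B3LYP-D3(BJ)/def2-SVP in the gas phase, in free energy (low modes after Grimme, 1 atm), above the reactant at its lowest located minimum.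

Next comes the method. Keeping the structures of the saddle point and of the minima on both sides as B3LYP-D3(BJ)/def2-SVP gave them, the barrier in electronic energy above the reactant at its lowest located minimum in the gas phase is 35.4 kcal/mol at B3LYP-D3(BJ)/def2-SVP, 42.6 kcal/mol at M06-2X/def2-TZVP, 36.8 kcal/mol at PBE0-D3(BJ)/def2-TZVP, 39.6 kcal/mol at ωB97X-D/6-311+G(d,p) and 41.2 kcal/mol at ωB97M-V/def2-TZVP.

A surrounding continuum is the remaining variation. The barrier, counted from the reactant at its lowest located minimum, falls by 1.7 kcal/mol on the way from the gas phase into a conductor-like polarizable continuum model of acetonitrile, at B3LYP-D3(BJ)/def2-SVP, in electronic energy. With the other solvent, the barrier, counted from the reactant at its lowest located minimum, moves by 1.0 kcal/mol on the way from the gas phase into a conductor-like polarizable continuum model of toluene, at B3LYP-D3(BJ)/def2-SVP, in electronic energy: the two values count as about the same.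

So where does the step lead? The step has a reaction energy of 12.7 kcal/mol at ωB97M-V/def2-TZVP//B3LYP-D3(BJ)/def2-SVP in the gas phase, in electronic energy, between the minima at the two ends of the path. The two ends also show a reaction energy of 11.5 kcal/mol at ωB97M-V/def2-TZVP//B3LYP-D3(BJ)/def2-SVP in the gas phase, in electronic energy, between the reactant and the product, each at its lowest located minimum. The blind forecast of 5.0 kcal/mol for the reaction energy in electronic energy between the reactant and the product, each at its lowest located minimum at ωB97M-V/def2-TZVP//B3LYP-D3(BJ)/def2-SVP in the gas phase lies 6.5 kcal/mol under the calculated value.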